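What changes in this step, what barrier does it have in two kinds of calculation, and what allowance does that give for a next step of its class? The structures as drawn, `C[C:3]#[N+:4][CH2-:1].C[C:9]([N+](=O)[O-])=[CH2:5]>>C[C:3]1=[N:4][CH2:1][CH2:5][C@@:9]1(C)[N+](=O)[O-]`, put a methyl group on C3 and both a methyl group and a nitro group on C9, while C1 and C5 each carry two hydrogens. As drawn, from left to right, this step is a 1,3-dipolar cycloaddition of a nitrile ylide to an alkene.

The ylide `[CH2-:1][N+:4]#[C:3]C` has a chain of three atoms at its core. C3 is joined by a triple bond to N4, which bears the formal positive charge, and N4 is joined by a single bond to C1, the methylene carbon with the formal negative charge. The alkene `[CH2:5]=[C:9](C)[N+](=O)[O-]` has its double bond between C9 and C5, so one end is fully substituted and the other is a bare methylene end. The nitro group on C9 has formal charges of its own, on its nitrogen and on one oxygen, and none of its bonds stands among those that change.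

Two bonds form. C3-C9 joins the methyl-bearing end of the ylide to the substituted end of the alkene, and C1-C5 joins the two methylene carbons. C9-C5 drops to a single bond. The product `C[C:3]1=[N:4][CH2:1][CH2:5][C@@:9]1(C)[N+](=O)[O-]` is a five-membered ring of C3, N4, C1, C5 and C9, with a carbon-nitrogen double bond between C3 and N4. Its new ring carbon C9 bears methyl and nitro groups and is drawn as a stereocentre, and the formal charges of the ylide are gone.

Counted from the complex of the two partners: electronic energies, gas phase, geometries from B3LYP-D3(BJ)/def2-SVP throughout. The two molecules first bind to a complex that lies 7.9 kcal/mol below them at B3LYP-D3(BJ)/def2-SVP; the saddle point lies above that complex and 5.3 kcal/mol below the separated molecules: hence the barriers here count from the complex. One caution: in a basis of this size each partner borrows the other's basis functions once the two are close, which lowers the complex and the transition state by a few kcal/mol against the separated molecules (basis-set superposition). At B3LYP-D3(BJ)/def2-SVP this step's barrier is 2.6 kcal/mol, at ωB97M-V/def2-TZVP 4.4 kcal/mol: a move by +1.8 kcal/mol. Among the 193 steps of its class computed alike the median move is +1.3 kcal/mol; between +0.5 kcal/mol and +1.9 kcal/mol lie eight of ten: this step lies inside that span. In eight of ten or more of these steps the class's median, added to the barrier at B3LYP-D3(BJ)/def2-SVP, gave the barrier at ωB97M-V/def2-TZVP to within 0.8 kcal/mol: on a next step of the class computed alike allow for that much. For this step too the sum came within the allowance: 3.9 kcal/mol, 0.5 kcal/mol from its barrier at ωB97M-V/def2-TZVP; taken as it is, the barrier at B3LYP-D3(BJ)/def2-SVP misses that at ωB97M-V/def2-TZVP by 1.8 kcal/mol; this step is one of the 193 steps counted.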